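`CCC(=O)[N-:4][N+:9](C)=[CH2:7].COC[C:1]#[CH:6]>>CCC(=O)[N:4]1[N:9](C)[CH2:7][CH:6]=[C:1]1COC`

`CCC(=O)[N-:4][N+:9](C)=[CH2:7].C1CC1[C:1]#[CH:6]>>CCC(=O)[N:4]1[N:9](C)[CH2:7][CH:6]=[C:1]1C1CC1`

The two reactions shown share their class: either one, taken from left to right as drawn, is a 1,3-dipolar cycloaddition of an azomethine imine to an alkyne.

The single change between the two structures is the group on C1 of the alkyne. The methoxymethyl member carries a methylene carbon on C1, joined to an oxygen that bears a methyl group; the cyclopropyl member carries a three-membered carbon ring, joined to C1 through one ring carbon. On the left-hand side of each reaction stand two molecules. One is the azomethine imine: N4 bears a propanoyl group and a negative charge, N9 bears a methyl group and a positive charge, and the methylene carbon C7 is double-bonded to N9. The other is the alkyne, with C1 triple-bonded to C6, which bears a hydrogen. On the right-hand side stands one molecule, a five-membered ring of N4, N9, C7, C6 and C1 with no formal charges. The new bonds are C7-C6 and N4-C1. C7-N9 is a single bond on the right, and C6-C1 a double bond. No pair of atoms bonded on the left stands unbonded on the right. The changed group stands directly on C1 on both sides: on the left on an alkyne carbon, on the right on the ring carbon between N4 and C6.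

Only the level changes; the reaction energies stay electronic and in the gas phase; at neither level is a structure relaxed again: reactants and products stand as optimised at B3LYP-D3(BJ)/def2-SVP; either member's reaction energy is a difference between the separate, relaxed molecules of the two sides: right-hand side less left-hand side; which member has the lower, that is the more negative, reaction energy is said only for differences above 1.0 kcal/mol.

The methoxymethyl member's reaction energy at B3LYP-D3(BJ)/def2-SVP amounts to -67.0 kcal/mol, the cyclopropyl member's to -64.0 kcal/mol; the two differ by 3.0 kcal/mol, with the methoxymethyl member the lower.

The methoxymethyl member has a reaction energy of -57.9 kcal/mol at B3LYP-D3(BJ)/def2-TZVP, the cyclopropyl member one of -55.2 kcal/mol; the two differ by 2.7 kcal/mol, with the methoxymethyl member the lower.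

Run the cyclopropyl member's reaction forwards and the methoxymethyl member's backwards, on paper: the energy of that exchange is the cyclopropyl member's reaction energy less the methoxymethyl member's.

Between B3LYP-D3(BJ)/def2-SVP and B3LYP-D3(BJ)/def2-TZVP the shifts in reaction energy are +9.1 kcal/mol for the methoxymethyl member, +8.8 kcal/mol for the cyclopropyl member; that takes the difference from +3.0 kcal/mol to +2.7 kcal/mol: a change of 0.3 kcal/mol.

In this class, where 79 pairs of 92 reactions are counted, the median shift of a reaction energy is 8.6 kcal/mol in size, the median change of a difference 0.3 kcal/mol; eight in ten differences change by 0.8 kcal/mol or less; for the 55 pairs that can be ranked at B3LYP-D3(BJ)/def2-SVP, the ranking at B3LYP-D3(BJ)/def2-TZVP is the same in 54, reversed in none and too close to call in 1; this pair is part of that count.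

If a further pair from the class is to be judged, the difference at B3LYP-D3(BJ)/def2-TZVP can be put equal to the one at B3LYP-D3(BJ)/def2-SVP, a rule that is off by 0.8 kcal/mol or less eight times out of ten; the lower member stays the lower in 54 of 55 pairs that can be ranked; for a single reaction energy the median shift is 8.6 kcal/mol, two times the difference's 0.3 kcal/mol or more; the 0.8 kcal/mol reflects how the differences scatter, not how accurate either level is.

For this pair the rule is off by 0.3 kcal/mol, a miss within the 0.8 kcal/mol that covers eight pairs in ten; and the methoxymethyl member keeps the lower reaction energy from B3LYP-D3(BJ)/def2-SVP to B3LYP-D3(BJ)/def2-TZVP.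

How often such an estimate holds was counted on some computed cases of the class; for further cases it may hold less often.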